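`CO[C:3]1=[C:8]([Si](C)(C)C)[CH2:4][S:2](=O)(=O)[CH2:5]1>>CO[C:3]([C:8]([Si](C)(C)C)=[CH2:4])=[CH2:5].O=[S:2]=O`

`CO[C:3]1=[C:8](OC(C)C)[CH2:4][S:2](=O)(=O)[CH2:5]1>>CO[C:3]([C:8](OC(C)C)=[CH2:4])=[CH2:5].O=[S:2]=O`

Each of the two reactions drawn here, read from left to right, is a cheletropic loss of sulfur dioxide from a 3-sulfolene to a diene.

One thing differs between the two structures: the group on C8. The trimethylsilyl member has a silicon atom there bearing three methyl groups; the isopropoxy member has an oxygen atom there bearing an isopropyl group. The rest of the drawing is shared. Each starting material is a five-membered ring made of C3, C8, C4, S2 and C5. S2 carries two oxygens, C4 and C5 are the ring methylene carbons on either side of it, and C3 and C8 are joined by the ring double bond. C3 also carries a methoxy group. In both reactions two bonds break, C4-S2 and C5-S2, and the sulfur departs with its two oxygens as sulfur dioxide. In the carbons left behind, C4-C8 rises to a double bond, C3-C5 rises to a double bond, and C8-C3 drops to a single bond. The changed group sits on C8, next to C4, one of the two carbons that lose their bond to sulfur. The other product is an open-chain diene of four carbons with two methylene ends, the methoxy group on C3 and the changed group on C8.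

The geometries come from B3LYP-D3(BJ)/def2-SVP for both kinds of energy, the harmonic frequencies from the same level; the numbers compared are barriers at B3LYP-D3(BJ)/def2-SVP in the gas phase; two barriers that lie 1.0 kcal/mol or less apart count as too close to call; for either member a barrier is the height above the reactant at its lowest located minimum; 298.15 K and 1 atm, ideal gas, are the conditions of the free energies.

In electronic energy the calculation gives 16.4 kcal/mol for the trimethylsilyl member and 18.1 kcal/mol for the isopropoxy member; between the two lies a gap of 1.7 kcal/mol, the trimethylsilyl member being the lower.

For the trimethylsilyl member the barrier in free energy is 15.2 kcal/mol, for the isopropoxy member it is 16.4 kcal/mol: the trimethylsilyl member has the lower one, by 1.2 kcal/mol.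

Between electronic energy and free energy the two barriers move by -1.2 kcal/mol (the trimethylsilyl member) and -1.7 kcal/mol (the isopropoxy member): the gap (the isopropoxy member's barrier less the trimethylsilyl member's) goes from +1.7 kcal/mol to +1.2 kcal/mol and so moves by 0.5 kcal/mol.

For the 397 pairs counted in this class, which 293 reactions make up, a gap moves by 0.4 kcal/mol in the median where a barrier moves by 2.5 kcal/mol (sizes alone), and by 1.2 kcal/mol or less in eight pairs of ten; of the 225 pairs whose gap is called in electronic energy, the order is kept in free energy by 179, turned round by none and too close to call for 46; this pair is one of those counted.

When a further pair of the class is taken up, the gap in electronic energy carries over to free energy as it is, within 1.2 kcal/mol in eight cases of ten; a barrier by itself moves by 2.5 kcal/mol in the median, at least twice as far as a gap (0.4 kcal/mol); these numbers are on the change of the kind of energy alone, not on how true the harmonic treatment is.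

This pair's own move of the gap, 0.5 kcal/mol, lies within the 1.2 kcal/mol of eight in ten; and the order stands: the lower barrier is the trimethylsilyl member's in electronic energy and in free energy.

How often such an estimate holds was counted on some computed cases of the class; for further cases it may hold less often.

The electronic barriers are better taken from ωB97M-V/def2-TZVP, which on the same geometries gives 30.6 kcal/mol for the trimethylsilyl member and 32.4 kcal/mol for the isopropoxy member.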